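What bonds change in `C[c:9]1nc[cH:5][n:1][n:6]1.CC(C)[C:4]#[CH:8]>>CC(C)[c:4]1[c:9](C)nc[cH:5][cH:8]1.[N:1]#[N:6]`, and what becomes of its barrier when the calculation is changed?

Two bonds have to be made, C9-C4 and C5-C8, and two have to be broken, C9-N6 and N1-C5. The step drawn here, read from left to right, is a Diels-Alder reaction of a triazine or pyridazine with an alkyne in which dinitrogen leaves in the same kinetic step. From the saddle point the path followed at this level leads down to the aromatic ring and dinitrogen and passes the bicyclic adduct's geometry without stopping at a minimum.

Take the triazine `C[c:9]1nc[cH:5][n:1][n:6]1`, a six-membered ring with three nitrogen atoms. C9 carries the methyl group and is bonded to N6 and to the third ring nitrogen. C5 carries a hydrogen and is bonded to N1, and N1 is bonded to N6, which places C9 and C5 opposite each other in the ring. The alkyne `[CH:8]#[C:4]C(C)C` has its triple bond between C4 and C8; C4 carries an isopropyl group and C8 a hydrogen. N1 and N6 leave the ring as `N#N`, still bonded to each other. The new six-membered ring of `C[c:9]1nc[cH:5][cH:8][c:4]1C(C)C` holds one nitrogen: C9 bears the methyl group, C4 next to it bears the isopropyl group, and C5 and C8, now bonded to each other, each bear a hydrogen.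

On geometries from B3LYP-D3(BJ)/def2-SVP throughout: electronic energies in the gas phase, with barriers from the separated molecules. 30.7 kcal/mol at B3LYP/def2-SVP, 20.8 kcal/mol at B3LYP-D3(BJ)/def2-SVP: this step's barrier moves by -9.9 kcal/mol between the two. In its class 296 steps are computed alike, median move -10.0 kcal/mol; eight of ten moves range from -11.9 kcal/mol to -8.5 kcal/mol: this step lies inside that span. For a next step computed alike, put the B3LYP-D3(BJ)/def2-SVP barrier at the B3LYP/def2-SVP barrier plus the class's median, allowance 1.9 kcal/mol: it held in eight of ten or more of these steps. Left as they are, this step's two barriers are 9.9 kcal/mol apart; with the median added the sum reads 20.7 kcal/mol and misses by 0.1 kcal/mol: within the allowance. This step is one of the 296 steps counted.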